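The bonds to be made and broken are read from `COc1ccccc1[SiH2:8][C:9](C)=[O:6]>>COc1ccccc1[SiH2:8][O:6][C:9]C`. Si8-O6 forms. Si8-C9 breaks. The step drawn here, read from left to right, is a 1,2-shift of silicon from carbon to oxygen in an acylsilane. In the reactant `COc1ccccc1[SiH2:8][C:9](C)=[O:6]`, C9 is a carbonyl carbon: it carries a double bond to O6, a single bond to a methyl group and a single bond to Si8. Si8 is a silicon atom with four single bonds, two of them to hydrogen, one to C9 and one to a benzene ring. That ring bears a methoxy group on the carbon next to the one that holds Si8. In the product `COc1ccccc1[SiH2:8][O:6][C:9]C`, O6 links Si8 to C9, and C9-O6 drops to a single bond. C9 now has two bonds, one to O6 and one to the methyl group, and it is drawn as a neutral carbene carbon. Both species are drawn with all atoms free of formal charge. The barriers told here are electronic energies, all at B3LYP-D3(BJ)/def2-SVP; every barrier is taken from the reactant at its lowest located minimum; the geometries are those optimised in the gas phase, and a solvent model enters by single-point energies on them. From the gas phase to a conductor-like polarizable continuum model of acetonitrile this step's barrier goes from 38.3 kcal/mol to 38.5 kcal/mol, a shift of +0.2 kcal/mol with the change of medium. Taking the 105 counted steps of the class together, the same change of medium shifts the barrier by +1.0 kcal/mol in the median, and by +0.2 kcal/mol to +1.7 kcal/mol in eight of ten; this step is one of the counted; it lies at the lower edge of that span. For a further step that belongs to this class, to get the barrier in the conductor-like model of acetonitrile, add 1.0 kcal/mol to the one in the gas phase; the margin on that is 0.8 kcal/mol, the farthest that the span runs from its median; what the margin covers is the shift's spread among the counted steps, not a model's error; with 0.8 kcal/mol of margin on 1.0 kcal/mol, eight cases of ten share the sign of the shift, while its size runs from +0.2 kcal/mol to +1.7 kcal/mol. This step's barrier by the rule is 38.3 kcal/mol plus 1.0 kcal/mol, which is 39.3 kcal/mol, and the calculation in the conductor-like model of acetonitrile has 38.5 kcal/mol, and that leaves 0.8 kcal/mol, inside the margin; the barrier in the gas phase, left as it is, lies 0.2 kcal/mol from the value computed in the conductor-like model of acetonitrile: nearer than the rule's estimate.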